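`C/[C:5](N)=[C:3](/C)[CH:1](O)[OH:6]`

Two bonds carry this step. C5-O6 forms and C1-O6 breaks, which means a hydroxyl group leaves one carbon and lands on another, two positions along the chain. The starting material is `C/[C:5](N)=[C:3](/C)[CH:1](O)[OH:6]`. In it C1 holds two hydroxyl groups and a hydrogen, C3 holds a methyl group, and C5 holds a methyl group and the amino group. C3 and C5 are drawn with a double bond between them. The product is `C[C:5](N)([OH:6])/[C:3](C)=[CH:1]/O`. Here O6 is attached to C5, next to the amino group, and C1 keeps only its other hydroxyl group. The double bond has moved as well. C3-C5 drops to a single bond. C1-C3 rises to a double bond. The whole change is therefore a hydroxyl shift across a three-carbon unit, with the double bond going the opposite way.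

At the saddle point the reacting atoms C1, C3, C5 and O6 form a ring of four atoms. How high is the barrier for passing a hydroxyl group through such a ring? And what does the step cost or return between its two ends?

A word on conventions comes before any energy: the level is B3LYP-D3(BJ)/def2-SVP in the gas phase and the energies are given in electronic energy, unless something else is named; a barrier is counted from the minimum at the reactant end of the path. All structures along the path, the saddle point and the minima on both sides, were optimised there, and every other level is a single point on them.

For the climb, the calculation finds a barrier in electronic energy above the minimum at the reactant end of the path at B3LYP-D3(BJ)/def2-SVP in the gas phase that comes to 53.1 kcal/mol. Between the two ends there is a reaction energy of 0.9 kcal/mol in electronic energy between the minima at the two ends of the path at B3LYP-D3(BJ)/def2-SVP in the gas phase.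

How far do these values depend on the level chosen? The same method without its dispersion term comes next, and it yields a barrier in electronic energy above the minimum at the reactant end of the path at B3LYP/def2-SVP//B3LYP-D3(BJ)/def2-SVP in the gas phase that comes to 54.2 kcal/mol. Set against the geometry's own level, going from B3LYP-D3(BJ)/def2-SVP to B3LYP/def2-SVP//B3LYP-D3(BJ)/def2-SVP, in electronic energy in the gas phase, raises the barrier, counted from the minimum at the reactant end of the path, by 1.2 kcal/mol. The two ends are separated here by a reaction energy of 1.4 kcal/mol in electronic energy between the minima at the two ends of the path at B3LYP/def2-SVP//B3LYP-D3(BJ)/def2-SVP in the gas phase.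

The third level differs in both method and basis set. It returns a barrier in electronic energy above the minimum at the reactant end of the path at ωB97M-V/def2-TZVP//B3LYP-D3(BJ)/def2-SVP in the gas phase that comes to 52.7 kcal/mol, and for the ends of the path a reaction energy of 0.6 kcal/mol in electronic energy between the minima at the two ends of the path at ωB97M-V/def2-TZVP//B3LYP-D3(BJ)/def2-SVP in the gas phase. As for the shift, going from B3LYP-D3(BJ)/def2-SVP to ωB97M-V/def2-TZVP//B3LYP-D3(BJ)/def2-SVP, in electronic energy in the gas phase, moves the barrier, counted from the minimum at the reactant end of the path, by 0.4 kcal/mol, which counts as about the same.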